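Two bonds have to be made in `O=c1o[cH:1][cH:5][cH:6][cH:8]1.Cc1ccc([CH:7]=[CH2:9])cc1>>Cc1ccc([C@H:7]2[C@@H:8]3C(=O)O[C@@H:1]([CH:5]=[CH:6]3)[CH2:9]2)cc1`, C8-C7 and C1-C9, and none has to be broken; every other change at the reacting atoms is a change of bond order. The first partner is a pyrone, a six-membered unsaturated lactone. Its carbonyl carbon is bonded to the ring oxygen on one side and to C8 on the other, and the ring oxygen carries C1. As drawn, the four carbons C1, C5, C6 and C8 make up a diene: C5-C1 and C8-C6 are its double bonds, and C6-C5 is the single bond between them. The second partner is a styrene. C7 and C9 are its vinyl carbons; C7 bears the aryl ring, which has a methyl group at the opposite position, and C9 is a methylene end.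

The labels say which end meets which. C7, the carbon with the aryl ring, joins C8, the diene end next to the carbonyl carbon. C9 joins C1, the diene end next to the ring oxygen. Reading round the product, one passes C1, C5, C6, C8, C7 and C9 and returns to C1, a closed carbon ring. In the same step C6-C5 rises to a double bond, C8-C6 and C5-C1 each drop to a single bond, and C7-C9 drops to a single bond. The ester group stays in place as a bridge. C1 and C8 become bridgeheads, linked by three bridges of two atoms each: C5 and C6, C7 and C9, and the carbonyl carbon with the ring oxygen. As drawn, the product has stereocentres at C7, C8 and C1.

Energies are electronic, at B3LYP-D3(BJ)/def2-SVP; the barrier is counted from the complex of the two partners; each number in a solvent rests on single points at the gas-phase geometries and is set against the gas phase; 0.5 kcal/mol or less counts as about the same. For this step the calculation finds a barrier of 20.8 kcal/mol in the gas phase. With the conductor-like model, acetonitrile lowers the barrier by 1.0 kcal/mol; toluene lowers it by 0.6 kcal/mol. With SMD, acetonitrile lowers the barrier by 1.3 kcal/mol; toluene lowers it by 0.8 kcal/mol. The conductor-like model and SMD lie within 0.5 kcal/mol of each other in the barrier, for each solvent. The aryl ring and its methyl group stand on C7 in the reactant and in the product alike, and they take part in none of these bond changes. The charges are IAO charges. The labelled atoms are, as drawn, the four pyrone carbons C1, C5, C6 and C8 and the two vinyl carbons C7 and C9; at them C8-C7 and C1-C9 form, C6-C5 rises to a double bond, and C8-C6, C5-C1 and C7-C9 each drop to a single bond. Signs aside, the labelled atoms bear about as much charge at the transition state as at the reactant end of the path. Of every 100 steps computed alike whose labelled atoms bear about as much charge, signs aside, at the transition state, acetonitrile in the conductor-like model lowers the barrier in 46, leaves it about the same in 36 and raises it in 18: this step is one of the 46 with the lower barrier; in SMD acetonitrile lowers this step's barrier.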